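The bonds at stake carry their labels in `COc1ccc(-[n:8]2[n:3][c:5](C)[o:7][c:2]2=O)cc1>>COc1ccc([N-:8][N+:3]#[C:5]C)cc1.O=[C:2]=[O:7]`: C5-O7 and N8-C2 have to break. As drawn, from left to right, this step is a loss of carbon dioxide from a 1,3,4-oxadiazol-2(3H)-one to a nitrile imine.

The reactant is one neutral molecule built around a five-membered ring, which runs N8, N3, C5, O7, C2 and back to N8. The two nitrogens sit side by side in that ring, and the ring oxygen O7 stands between C5 and C2. C2 is the carbonyl carbon: it carries an oxygen outside the ring, joined by a double bond, and it is bonded to N8 on one side and O7 on the other. C5 carries a methyl group and is joined to N3 by the ring's carbon-nitrogen double bond. N8 carries the aryl group, a phenyl ring with a methoxy group para to the nitrogen. N3 carries no substituent.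

No bond forms here between atoms that start apart, so the ring opens at C5-O7 and N8-C2 and comes apart into two fragments. One fragment holds C2, O7 and the carbonyl oxygen; C2-O7 rises to a double bond, which gives carbon dioxide, `O=C=O`. The other holds the aryl group, N8, N3, C5 and the methyl group, `C[C:5]#[N+:3][N-:8]c1ccc(OC)cc1`. In it C5-N3 rises to a triple bond, N3 bears a formal positive charge, and N8 bears a formal negative charge beside its aryl group. N3 and N8 stay bonded to each other, with a single line between them as drawn in the product.

Barriers from the reactant at its lowest located minimum, in electronic energy, in the gas phase, on geometries optimised at B3LYP-D3(BJ)/def2-SVP. This step's barrier reads 54.6 kcal/mol at B3LYP-D3(BJ)/def2-SVP and 52.0 kcal/mol at B3LYP-D3(BJ)/def2-TZVP, a move by -2.6 kcal/mol. Its class, 83 steps computed alike, has a median of -2.7 kcal/mol for that change, with eight of ten from -3.3 kcal/mol to -2.5 kcal/mol: this step lies inside that span. In eight of ten or more of these steps the class's median, added to the barrier at B3LYP-D3(BJ)/def2-SVP, gave the barrier at B3LYP-D3(BJ)/def2-TZVP to within 0.6 kcal/mol: on a next step of the class computed alike allow for that much. On this step itself 54.6 kcal/mol with the median added gives 51.9 kcal/mol, 0.1 kcal/mol from the 52.0 kcal/mol at B3LYP-D3(BJ)/def2-TZVP: within that allowance; without the median added the miss is 2.6 kcal/mol; this step is itself among the 83 steps counted.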